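The forecaster thought at once of a four-membered carbocycle coming apart into two alkenes. The reactant `C1O[C@@H:2]2[CH2:5][CH2:4][C@H:8]12` has a cyclobutane fused to an oxetane along C2-C8. C4-C8 breaks and C5-C2 breaks. That sets free ethene, `[CH2:4]=[CH2:5]`, in which C4-C5 becomes a double bond, and leaves `C1O[CH:2]=[CH:8]1`, in which C2-C8 rises to a double bond.

How would the two cleavages share the work? The forecaster reasoned that an even cleavage of both bonds is disfavoured by the orbitals, so that the two should be unequally stretched at the saddle point. The forecaster argued that C2 bears the ring oxygen, and that a lone pair next door should steady a radical centre growing there. C8 was thought to get much less help of that kind. The forecaster therefore expected C5-C2 to be the longer of the two at the saddle point, and it expected C4-C8 to be only somewhat stretched from its starting value.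

How high would the climb be? The forecaster reasoned that opening such a ring should cost a good deal, because both bonds would have to weaken before the new double bonds pay anything back. The forecaster thought that the tension of the fused bicycle would be released along the way, and that this should bring the cost down. The oxygen at C2 was expected to help further.

Where on the path would the saddle point lie? The forecaster judged that the product ring should still carry tension of its own, so that the step should come out roughly thermoneutral. It reasoned that the transition state should then be central.

Now the geometry. The reacting atoms form a ring of four atoms at the transition state, which has a single imaginary frequency of 1429i cm-1. The optimised reactant shows C4-C8 measuring 1.55 Å at the reactant end of the path and C5-C2 measuring 1.54 Å.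

What becomes of C4-C8? The saddle point has C4-C8 measuring 2.15 Å at the transition state. The forecast of 1.75 Å for C4-C8 was 0.40 Å too short.

The other breaking bond comes next, and the same structure shows C5-C2 measuring 2.18 Å. For this length, the forecast of 2.25 Å for C5-C2 was 0.07 Å too long, which counts as a hit.

How do the two bonds move along the path? In the calculation, the path runs in one stage, and along the path C5-C2 and C4-C8 change together.

How far has the bonding changed at the saddle point? A convention is needed here: by bond order is meant the Wiberg bond order in the IAO basis, by charge the IAO charge, at B3LYP-D3(BJ)/def2-SVP. On that measure C4-C8 stands at 66% of its change in bond order at the transition state, and C5-C2 stands at 71% of its change in bond order. The structure also carries a synchronicity of 0.96 at the transition state. As to the place of the saddle point, the blind forecast that the transition state would be central does not hold: the transition state is late.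

Two energies remain, and they too need a convention: the level is ωB97M-V/def2-TZVP//B3LYP-D3(BJ)/def2-SVP in the gas phase and the energies are given in electronic energy, unless something else is named; a barrier is counted from the minimum at the reactant end of the path. The two ends of the path are linked by a reaction energy in electronic energy between the minima at the two ends of the path at ωB97M-V/def2-TZVP//B3LYP-D3(BJ)/def2-SVP in the gas phase that comes to 26.8 kcal/mol. At this level the step is more uphill than the roughly thermoneutral one that the forecaster expected. The climb itself comes out as a 97.3 kcal/mol barrier in electronic energy above the minimum at the reactant end of the path at ωB97M-V/def2-TZVP//B3LYP-D3(BJ)/def2-SVP in the gas phase. The blind forecast of 48.0 kcal/mol for the barrier in electronic energy above the minimum at the reactant end of the path at ωB97M-V/def2-TZVP//B3LYP-D3(BJ)/def2-SVP in the gas phase was 49.3 kcal/mol too low.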